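`CC(C)/[CH:1]=[S+:5]/[O-:7].CC(C)(C)[C:4]#[CH:3]`

The ring in which the bonds change has five atoms: C1, S5 and O7 from one reactant, C3 and C4 from the other. The whole reaction, with these atoms labelled, is `CC(C)/[CH:1]=[S+:5]/[O-:7].CC(C)(C)[C:4]#[CH:3]>>CC(C)[C@H:1]1[S:5][O:7][CH:3]=[C:4]1C(C)(C)C`.

The three-atom part of the ring comes from `CC(C)/[CH:1]=[S+:5]/[O-:7]`. In this molecule C1 carries one hydrogen and an isopropyl group and is drawn doubly bonded to S5. S5 carries a positive formal charge and is singly bonded to O7, which carries a negative formal charge. The isopropyl group is drawn trans to O7 across the double bond. The two-atom part of the ring comes from `CC(C)(C)[C:4]#[CH:3]`, a terminal alkyne. C3 is the end of its triple bond and carries one hydrogen; C4 is the inner carbon and carries a tert-butyl group.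

Two bonds form, C1-C4 and O7-C3, so each end of the three-atom chain is tied to one carbon of the triple bond. C1-S5 drops to a single bond, and C4-C3 drops to a double bond.

The product is `CC(C)[C@H:1]1[S:5][O:7][CH:3]=[C:4]1C(C)(C)C`, a neutral five-membered ring with no formal charges on S5 or O7. Its sulfur and oxygen stand side by side in the ring and carry no groups. C1 keeps its hydrogen and its isopropyl group, is now bonded to S5 and C4, and is a stereocentre, drawn with one configuration. C4 keeps the tert-butyl group and stands between C1 and C3. C3 keeps its hydrogen and is bonded to O7. The isopropyl and tert-butyl groups end up on neighbouring ring atoms, and the ring's carbon-carbon double bond joins the carbon bearing the tert-butyl group to the carbon bonded to oxygen.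

This reaction's class has a card, which rests on 49 reactions of our own computing; each is, as drawn, a 1,3-dipolar cycloaddition of a sulfine (a thiocarbonyl oxide) to an alkyne, and has a path that joins its two ends; all of them are computed here along the path that bonds the substituted carbon of the alkyne to the carbon end of the dipole, and vary in the group trans to the oxygen on the thiocarbonyl S-oxide's hydrogen-bearing carbon and in the group on the triple bond; the same holds of this reaction, which is not one of them. A barrier counts from the separated molecules; all energies are electronic, at ωB97M-V/def2-TZVP//B3LYP-D3(BJ)/def2-SVP in the gas phase. Eight of ten barriers of the card lie between 14.8 kcal/mol and 23.4 kcal/mol; the median, 16.8 kcal/mol, is the estimate for this reaction. The card's test on itself: each member is left out in turn and given the median of the others; the mean absolute error is 2.6 kcal/mol, and 53% of the estimates lie within two kcal/mol. Computed for this reaction itself, the barrier is 25.9 kcal/mol. That lies over the upper end of the span of the card's middle eight tenths. The estimate is 9.1 kcal/mol too low; this miss is larger than the card's mean error, 2.6 kcal/mol. At the saddle point, C1-C4 measures 2.29 Å to 2.43 Å in eight of ten of the card's reactions; the estimate, their median, is 2.35 Å, the calculated length 2.39 Å, 0.04 Å apart; O7-C3 measures 1.92 Å to 2.09 Å in eight of ten of the card's reactions; the estimate, their median, is 2.02 Å, the calculated length 2.02 Å, 0.00 Å apart. Of the two forming bonds, estimate and calculation have the same one as the longer: C1-C4. Judged by how far the bond changes have come, the transition state is early.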